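How high is the barrier for this step, `C1C([C@]2(C(=O)N[C@@](C(=O)N2)([C@H]([C@](CO)(O)C)O)OC1)[N:9](CCC[CH2:5][Br:3])C)=C>>C1(=O)[C@@]2(OCCC([C@@]([N+:9]3(C)[CH2:5]CCC3)(C(=O)N2)N1)=C)[C@@H](O)[C@](O)(C)CO.[Br-:3]`, and how long are the two changing bonds at the saddle point?

On seeing the structures, the forecaster reasoned that a neutral reactant would have to build up charge in the gas phase. It reasoned that this would make the step costly and would stretch the carbon-bromine bond strongly at the saddle point.

In kind, the step is a ring closure in which an amine displaces bromide from its own chain.

Let us read the drawing slowly before going on. In the reactant, N9 carries a methyl group and a chain whose terminal carbon C5 bears Br3. N9 stands on a ring carbon that also bears a ring nitrogen and a carbonyl carbon. N9-C5 forms and C5-Br3 breaks. The product holds a five-membered ring closed through a positively charged nitrogen, and bromide stands apart as an anion.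

Now back to the forecaster, who looked for what would raise the barrier. The forecaster reasoned that the lone pair of N9 would be hindered and less basic next to the carbonyl groups. The forecaster expected a further cost from building a quaternary nitrogen beside a fully substituted carbon. The five-membered closure should bend the nitrogen-carbon-bromine angle away from linear. The forecaster judged this ring size the most forgiving.

One feature was thought to help. The departing bromide might be caught by the amide hydrogens or the hydroxyl groups, and that should stabilise the developing charge. The forecaster reasoned that the bromide would leave on the far side of the arm, so that the help should be partial. The forecaster inferred a barrier and two lengths from that balance.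

Now for the calculation. OrbMol v2 (a neural network potential) produced both energies and geometries. The zero is the starting minimum, with gas-phase free energy (298 K, 1 atm, low modes after Grimme).

For this ring closure the calculation arrives at a barrier of 33.3 kcal/mol. The blind forecast of 26.0 kcal/mol for the barrier lies 7.3 kcal/mol under the calculated value. One initial conformer lies behind the barrier.

Next comes a reaction energy of 11.8 kcal/mol from start to end of the path, with the products still together as an ion pair.

That leaves the transition state itself, and the two changing bonds. The Wiberg bond orders were taken from GFN2-xTB. The optimised structure there carries a bond order of 0.38 for N9-C5 in the transition structure and a bond order of 0.49 for C5-Br3.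

Take the breaking bond now. The reactant has C5-Br3 measuring 1.95 Å at the start of the path, and the saddle point shows C5-Br3 at 2.58 Å in the transition state. The guess of 2.55 Å for C5-Br3 is 0.03 Å shorter than the calculated value.

The forming bond remains. The product has an N9-C5 distance of 1.54 Å at the product end, and the saddle point shows N9-C5 measuring 1.97 Å at the saddle point. The guess of 2.05 Å for N9-C5 is 0.08 Å longer than the calculated value. The potential was fitted to ωB97M-V/def2-TZVPD. The reaction energy is uphill only because nothing solvates the ions in the gas phase: in a polar solvent such a ring closure runs downhill, to the ammonium salt.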